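Which groups sit on the reacting atoms? In the azide `C[Si](C)(C)[N:4]=[N+:8]=[N-:1]`, a trimethylsilyl group sits on the terminal nitrogen N4, and N1 at the other end carries no substituent. In the alkyne `CO[C:7]#[CH:2]`, C7 bears a methoxy group through its oxygen and C2 bears one hydrogen. The product as drawn is `CO[c:7]1[n:4]([Si](C)(C)C)[n:8][n:1][cH:2]1`.

The step drawn here, read from left to right, is a 1,3-dipolar cycloaddition of an azide to an alkyne.

Which atoms join? Two bonds form: N4-C7 closes between the silylated nitrogen and the carbon with the methoxy group, and N1-C2 closes between the bare nitrogen end and the carbon with the hydrogen.

What do the atoms between them become? C7-C2, a triple bond in the alkyne, stands in the product as a ring bond between the two carbons. N4-N8 and N8-N1 are ring bonds there too, with N8 between N4 and N1.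

Where do the formal charges stand? The azide has a positive one on N8 and a negative one on N1; the product as drawn has none.

Each barrier stands above the separated molecules; every barrier here is an electronic energy at B3LYP-D3(BJ)/def2-SVP; a solvent model enters by single points alone, on the geometries optimised in the gas phase.

For this step the calculation gives a barrier of 15.0 kcal/mol in the gas phase and of 16.4 kcal/mol in a conductor-like polarizable continuum model of toluene: the change of medium shifts the barrier by +1.4 kcal/mol.

Among the steps counted for the class, 486 in all, eight of ten shifts lie from +0.6 kcal/mol to +1.7 kcal/mol, around a median of +1.1 kcal/mol; this step, itself counted, lies within that span.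

Turning to a further step of this class, the barrier in the conductor-like model of toluene is estimated as the one in the gas phase plus 1.1 kcal/mol; the margin that goes with the estimate is 0.6 kcal/mol, the span's greatest distance from the median; the margin speaks of the shift alone and leaves open whether the continuum model is right; the margin of this class is larger than half of its median shift (0.6 kcal/mol against 1.1 kcal/mol): in eight of ten counted steps the barrier shifts the same way, by +0.6 kcal/mol at one end and +1.7 kcal/mol at the other.

Taking this step as the case, 15.0 kcal/mol plus 1.1 kcal/mol is 16.1 kcal/mol, and the calculation in the conductor-like model of toluene has 16.4 kcal/mol; the gap, 0.3 kcal/mol, lies inside the margin; the barrier in the gas phase, left as it is, lies 1.4 kcal/mol from the value computed in the conductor-like model of toluene.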